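Let us begin with what the forecaster had on its board: the two structures, the product and the bonds that change, and nothing of the calculation, neither an energy nor a distance. We draw the same thing: `FC(F)(F)[C:4]([CH:2]=[CH2:1])=[CH2:8].Fc1c(F)c(F)c(C[CH:9]=[O:5])c(F)c1F>>Fc1c(F)c(F)c(C[C@@H:9]2[CH2:1][CH:2]=[C:4](C(F)(F)F)[CH2:8][O:5]2)c(F)c1F`. As drawn, from left to right, this step is a hetero-Diels-Alder reaction of a diene with a heterodienophile. Partner A is `[CH2:1]=[CH:2][C:4](=[CH2:8])C(F)(F)F`, which bears C1, C2, C4 and C8, and partner B is `[O:5]=[CH:9]Cc1c(F)c(F)c(F)c(F)c1F`, which bears O5 and C9.

Reading the drawing, C1 and C8 are the two methylene ends of partner A, and C4 carries the trifluoromethyl group. C9 is the aldehyde carbon of partner B, and it bears a pentafluorophenylmethyl group. Two bonds form, C1-C9 and C8-O5, and a six-membered ring closes with O5 in it. In the product C9-O5, C1-C2 and C4-C8 have each dropped to a single bond, and C2-C4 rises to a double bond.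

What can somebody make of this with no numbers? The forecaster reasoned that the trifluoromethyl group on C4 would drain electron density from the diene. It reasoned that the carbonyl partner would be electron-poor as well. The forecaster thought that neither partner would be strongly polarised toward the other. It expected the strong carbonyl pi bond to resist, with no catalyst to help. The forecaster concluded that all of this would work against speed.

The forecaster expected the two forming bonds to be very uneven. It reasoned that C9 would be the electrophilic end of the carbonyl and C1 the more nucleophilic end of the diene. C1-C9 should therefore run well ahead. O5 should reach toward C8 only loosely, and the forecaster thought that the oxygen lone pairs would make a long carbon-oxygen contact easy. The forecaster judged that the transition state would sit midway along the path because one bond would be advanced while the other would trail.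

Now the board fills with the calculation, and we take the energy to begin with. What follows is enthalpy at ωB97M-V/def2-TZVP on geometries from B3LYP-D3(BJ)/def2-SVP in the gas phase, with each barrier counted from the separated molecules, wherever nothing else is named. The transition state computed for this step is the exo one. We split the climb into two costs and one return: what each partner pays to take on its shape at the saddle point, and what the two give back to each other there. The 23.9 kcal/mol of electronic energy to distort partner A, the 14.6 kcal/mol of electronic energy to distort partner B and the electronic interaction energy of -18.4 kcal/mol between them add up to the barrier of 20.1 kcal/mol in electronic energy above the separated molecules at B3LYP-D3(BJ)/def2-SVP in the gas phase. The electronic distortion energy of partner B at B3LYP-D3(BJ)/def2-SVP in the gas phase, 14.6 kcal/mol, is smaller than that of partner A, 23.9 kcal/mol. The saddle point on this path has a single imaginary frequency of 518i cm-1. Its climb comes out as a 26.4 kcal/mol barrier above the separated molecules, in enthalpy at ωB97M-V/def2-TZVP//B3LYP-D3(BJ)/def2-SVP in the gas phase. The blind forecast of 29.0 kcal/mol for the barrier in enthalpy above the separated molecules at ωB97M-V/def2-TZVP//B3LYP-D3(BJ)/def2-SVP in the gas phase came out 2.6 kcal/mol too high.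

Over the whole step we write down a reaction energy of -27.1 kcal/mol between the separate, relaxed molecules of the two sides, in enthalpy at ωB97M-V/def2-TZVP//B3LYP-D3(BJ)/def2-SVP in the gas phase. The frontier orbitals of the separate partners go on the board beside it: the gap from the HOMO of partner A to the LUMO of partner B at B3LYP-D3(BJ)/def2-SVP, 6.0 eV, is larger than the gap from the HOMO of partner B to the LUMO of partner A at B3LYP-D3(BJ)/def2-SVP, 5.7 eV.

Now the geometry of the saddle point. The optimised structure has a C1-C9 distance of 2.11 Å at the transition state, and the bond ends up at a C1-C9 distance of 1.53 Å at the product end of the path. The blind forecast of 2.05 Å for C1-C9 at the transition state came out 0.06 Å too short, which counts as a hit. At the oxygen end we read a C8-O5 distance of 1.99 Å, and the bond ends up at a C8-O5 distance of 1.41 Å at the product end of the path. For this contact, the blind forecast of 2.45 Å for C8-O5 at the transition state came out 0.46 Å too long.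

How far have the bonds come? The bond orders are of Wiberg's kind, in the IAO basis, at B3LYP-D3(BJ)/def2-SVP. The bond order of C1-C9 at the transition state, 0.42, and that of C8-O5, 0.37, are about the same. Along the chain from C1 to C8 we read a bond order of 1.47 for C1-C2 at the transition state, a bond order of 1.36 for C2-C4 and a bond order of 1.44 for C4-C8. In partner B the carbonyl stands at a bond order of 1.47 for C9-O5. The path runs in one stage, and along the path C1-C9 and C8-O5 change together. C1-C9 has made 43% of its change in bond order at the transition state, and C8-O5 has made 38% of its change in bond order. The two bonds are thus more evenly advanced than the forecaster expected. The two forming bonds have made 40% of their change in bond order on average. As to where the saddle point sits along the path, the blind forecast that the transition state would be central holds: the saddle point is central.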